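`C=[N:9][O:8]C.N/[CH:2]=[N:6]/O`

Notes to self on one step. N9 carries a methylene end through its double bond and O8 through a single bond, and O8 carries a methyl group. C2 carries an amino group and a hydrogen, and its double bond runs to N6, which carries a hydroxyl group.

As drawn: `C=[N:9][O:8]C.N/[CH:2]=[N:6]/O>>C=[N:9][N:6](O)[CH:2](N)[O:8]C`.

So N9-N6 forms, O8-C2 forms, O8-N9 breaks, and C2-N6 drops to a single bond. The methoxy oxygen O8 ends up on C2, and N9 ends up on N6. Both partners end up in one open chain.

From the structures one would expect N6 to be the nucleophile and N9 the electrophile, with the methoxy group as the leaving group. The forecaster reasoned that N6 would attack N9 while O8 stretched away. It expected O8 to swing onto C2 only after the crest. That order would put N9-N6 before O8-C2 along the path. The forecaster pictured two stages under a single saddle. The forecaster judged that the transition state should sit roughly midway between the two ends. The forecaster reasoned that charge separation with no solvent to help should push the barrier up, and it reasoned that the weak nitrogen-oxygen bond should hold it below the extreme.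

In what comes next, energies are given in electronic energy at B3LYP-D3(BJ)/def2-SVP in the gas phase, unless something else is named, and a barrier is counted from the complex of the two partners. Bond orders are Wiberg bond orders in the IAO basis and charges are IAO charges.

Look at O8-N9 and at the two contacts N9-N6 and O8-C2. At 1% of the stretch of the path in which the bonds change the electronic energy at B3LYP-D3(BJ)/def2-SVP in the gas phase is 26.7 kcal/mol above the complex of the two partners, with N9-N6 at 2.44 Å (bond order 0.03), O8-C2 at 2.29 Å (0.04), O8-N9 at 1.56 Å (0.91).

Where does the transition state lie? The transition state lies at 39% of the stretch of the path in which the bonds change.

How high is that crest? The calculation gives a 73.1 kcal/mol barrier in electronic energy above the complex of the two partners at ωB97M-V/def2-TZVP//B3LYP-D3(BJ)/def2-SVP in the gas phase. The path's own figure is a 62.4 kcal/mol barrier in electronic energy above the complex of the two partners at B3LYP-D3(BJ)/def2-SVP in the gas phase. The blind forecast of 34.0 kcal/mol for the barrier in electronic energy above the complex of the two partners at B3LYP-D3(BJ)/def2-SVP in the gas phase lies 28.4 kcal/mol under the calculated value.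

Now its place between the two ends. The blind forecast that the transition state would be central holds: the three forming and breaking bonds have made 40% of their change in bond order at the transition state, on average: by that measure (under 40% early, over 60% late) it is central; where it lies on the way, in per cent of the stretch, is another measure.

Do the bonds change together or one after the other? The blind forecast that N9-N6 would change before O8-C2 along the path stays open: the calculation does not settle it. N9-N6 is half changed at 53% of the stretch of the path in which the bonds change. For O8-C2, O8-C2 is half changed at 48% of that stretch. For O8-N9, O8-N9 is half changed at 36% of that stretch.

How many stages does the path have? The blind forecast that the path would run in two stages does not hold: the path runs in one stage.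

Take the same three bonds, N9-N6, O8-C2 and O8-N9, once more. At 75% of the stretch of the path in which the bonds change the electronic energy at B3LYP-D3(BJ)/def2-SVP in the gas phase is 25.2 kcal/mol above the complex of the two partners, with N9-N6 at 1.83 Å (bond order 0.78), O8-C2 at 1.55 Å (0.82), O8-N9 at 2.27 Å (0.03). The point at 75% of that stretch is not the path's end: its energy stands 42.6 kcal/mol above the minimum at the product end of the path. The step has a reaction energy in electronic energy between the minima at the two ends of the path at B3LYP-D3(BJ)/def2-SVP in the gas phase that comes to -17.4 kcal/mol.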